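Bonds to make and break in `CO/[C:8](=[N:5]\C)[N-:2][N+:4]#[C:1]c1ccc(Cl)cc1>>CO[c:8]1[n:5](C)[c:1](-c2ccc(Cl)cc2)[n:4][n:2]1`: C1-N5 is the one bond to make, and the drawing has no bond breaking outright.

As drawn, from left to right, this step is a ring closure of an N-imidoyl nitrile imine to a 4H-1,2,4-triazole.

Reading the reactant along its chain, for later me: C1 carries the para-chlorophenyl group and has a triple bond to N4, which bears the formal plus charge. N4 is bonded to N2, which bears the formal minus charge. N2 is bonded to C8, and C8 carries the methoxy group through its oxygen. C8 also has a double bond to N5, and N5 carries a methyl group. The ends of this five-atom chain are C1 and N5.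

The new C1-N5 bond closes a five-membered ring made of C1, N4, N2, C8 and N5, and the formal charges on N2 and N4 are gone. Writing that ring with localised bonds, C8-N5 drops to a single bond, N2-C8 rises to a double bond, and C1-N4 goes from triple to double. N5 now bears three carbons: its methyl group, C1 and C8. C1 now bears N5 as well as N4 and the para-chlorophenyl group.

On geometries from B3LYP-D3(BJ)/def2-SVP throughout: electronic energies in the gas phase, with barriers from the reactant at its lowest located minimum.

Between B3LYP/def2-SVP and B3LYP-D3(BJ)/def2-SVP this step's barrier moves by -1.6 kcal/mol: from 7.2 kcal/mol to 5.6 kcal/mol.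

In its class 65 steps are computed alike, median move -1.5 kcal/mol; eight of ten are found in the span from -1.7 kcal/mol to -1.1 kcal/mol: this step lies inside that span.

Take the barrier at B3LYP/def2-SVP of a next step computed alike and add the median of its class; the barrier at B3LYP-D3(BJ)/def2-SVP should lie within 0.4 kcal/mol of that: in eight of ten cases or more a counted step stayed within the allowance.

This step's own barriers, 7.2 kcal/mol at B3LYP/def2-SVP and 5.6 kcal/mol at B3LYP-D3(BJ)/def2-SVP, differ by 1.6 kcal/mol; the sum with the median, 5.7 kcal/mol, is 0.1 kcal/mol off, within the allowance.

This step belongs to the 65 steps counted.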